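`[CH:6]#[N+:5][O-:4].C/[CH:2]=[N:9]/c1ccc([N+](=O)[O-])cc1`

One group separates these two reactions: C6 carries a hydrogen atom in the hydrogen member and a chlorine atom in the chloro member. The hydrogen member is drawn as `[CH:6]#[N+:5][O-:4].C/[CH:2]=[N:9]/c1ccc([N+](=O)[O-])cc1>>C[C@H:2]1[O:4][N:5]=[CH:6][N:9]1c1ccc([N+](=O)[O-])cc1`. The chloro member is drawn as `Cl[C:6]#[N+:5][O-:4].C/[CH:2]=[N:9]/c1ccc([N+](=O)[O-])cc1>>C[C@H:2]1[O:4][N:5]=[C:6](Cl)[N:9]1c1ccc([N+](=O)[O-])cc1`. The other partner, `C/[CH:2]=[N:9]/c1ccc([N+](=O)[O-])cc1`, is identical in both, with a methyl group on C2 and a nitrophenyl group on N9.

Where does the change sit relative to the reacting atoms? Directly on one of them. C6 gains a bond to N9, and O4 gains a bond to C2 in the same step. N9-C2 drops to a single bond, N5-C6 drops from a triple to a double bond, and the five atoms C2, O4, N5, C6 and N9 close into the ring of the product. The group on C6 stays in place throughout, attached to an atom that is itself making a new bond.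

That leaves two open matters. What does exchanging the group on C6 do to the barrier? And what do the two transition states look like, bond by bond?

The barrier comes into view once the energies have a common footing. The setting, unless another is named: electronic energy, ωB97M-V/def2-TZVP//B3LYP-D3(BJ)/def2-SVP, the gas phase, with a barrier measured from the separated molecules. In the calculation, going from the hydrogen member to the chloro member lowers the barrier in electronic energy above the separated molecules at ωB97M-V/def2-TZVP//B3LYP-D3(BJ)/def2-SVP in the gas phase by 6.0 kcal/mol, from 12.4 kcal/mol to 6.4 kcal/mol.

Now the transition states. By bond order is meant the Wiberg bond order in the IAO basis, by charge the IAO charge, at B3LYP-D3(BJ)/def2-SVP. The bond to ask about now is C6-N9, the one made by the carbon that carries the group. How far has it come in each member? Here C6-N9 has made 33% of its change in bond order at the transition state of the hydrogen member, and C6-N9 has made 28% of its change in bond order at the transition state of the chloro member.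

What of the second new bond, O4-C2, at the far end of the partner, and the charges on the atoms around it? The two members are about the same in the share of its change in bond order that O4-C2 has made, the charge on O4, the charge on N9 and the charge on C2, all at the transition state.

Where do the two saddle points stand along the path as a whole? In the calculation, the transition state is early in both members.

What charge sits on C6 itself, the atom that bears the exchanged group? The charge on C6 at the transition state of the hydrogen member, -0.08 e, is more negative than that at the transition state of the chloro member, -0.01 e.

Where does each step end? The hydrogen member ends in the ring `C[C@H:2]1[O:4][N:5]=[CH:6][N:9]1c1ccc([N+](=O)[O-])cc1`, and the chloro member in the ring `C[C@H:2]1[O:4][N:5]=[C:6](Cl)[N:9]1c1ccc([N+](=O)[O-])cc1`, with the chlorine atom still on C6. The reaction energy in electronic energy between the separate, relaxed molecules of the two sides at ωB97M-V/def2-TZVP//B3LYP-D3(BJ)/def2-SVP in the gas phase for the hydrogen member, -44.3 kcal/mol, is higher than that for the chloro member, -51.6 kcal/mol.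

How far does the effect on the barrier hang on the method? The barrier in electronic energy above the separated molecules at B3LYP-D3(BJ)/def2-SVP in the gas phase for the chloro member, 2.2 kcal/mol, is lower than that for the hydrogen member, 8.9 kcal/mol.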